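We have the board to ourselves, so let us take this slowly and begin at the reactant end of the path, with every bond as drawn on the left. Here is the whole step: `Clc1ccc([C:1]#[N+:7][S-:2])cc1.C[C:5]#[CH:9]>>C[c:5]1[c:1](-c2ccc(Cl)cc2)[n:7][s:2][cH:9]1`. On the left, a chain of three atoms runs from C1 through N7 to S2. C1 is triple-bonded to N7 and also carries a benzene ring with chlorine at the para position. N7 bears a formal plus charge, and S2, at the end of the chain, bears a formal minus charge. Next to it we have a three-carbon alkyne: C5 holds the methyl group, C9 holds the hydrogen, and a triple bond joins the two.

Now we read the right-hand side. There C1 is bonded to C5 and S2 is bonded to C9, so two bonds form, C1-C5 and S2-C9. The right-hand side holds a five-membered ring, with the chlorophenyl group and the methyl group on neighbouring ring carbons. C1-N7 and C5-C9, each drawn triple on the left, are ring bonds on the right. The step drawn here, read from left to right, is a 1,3-dipolar cycloaddition of a nitrile sulfide to an alkyne.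

Two conventions go up in the corner of the board, so that we all read the path the same way. Unless something else is named, an energy here is an electronic energy at B3LYP-D3(BJ)/def2-SVP in the gas phase, and a barrier is counted from the complex of the two partners. By bond order is meant the Wiberg bond order in the IAO basis.

We follow the path from the reactant end and keep our eyes on two pairs of atoms, C1 with C5 and S2 with C9. At 2% of the stretch of the path in which the bonds change the electronic energy at B3LYP-D3(BJ)/def2-SVP in the gas phase is 11.3 kcal/mol above the complex of the two partners, with C1-C5 at 2.66 Å (bond order 0.06), S2-C9 at 2.85 Å (0.08).

Where does the transition state lie? The transition state comes at 25% of the stretch of the path in which the bonds change. Judged by how far the bond changes have come, the transition state is early.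

How high is the saddle point above the complex? The calculation finds a barrier in electronic energy above the complex of the two partners at B3LYP-D3(BJ)/def2-SVP in the gas phase that comes to 16.4 kcal/mol. Beside it stands a barrier in electronic energy above the complex of the two partners at ωB97M-V/def2-TZVP//B3LYP-D3(BJ)/def2-SVP in the gas phase that comes to 18.6 kcal/mol. The path has a single stage.

We turn again to C1 and C5, and to S2 and C9. At 49% of the stretch of the path in which the bonds change the electronic energy at B3LYP-D3(BJ)/def2-SVP in the gas phase is 3.2 kcal/mol above the complex of the two partners, with C1-C5 at 1.94 Å (bond order 0.66), S2-C9 at 2.45 Å (0.63). The point at 49% of that stretch is not the path's end: its energy stands 74.0 kcal/mol above the minimum at the product end of the path. The calculation gives a reaction energy in electronic energy between the minima at the two ends of the path at B3LYP-D3(BJ)/def2-SVP in the gas phase that comes to -70.8 kcal/mol. On the same geometries the more reliable ωB97M-V/def2-TZVP gives this step a reaction energy of -79.1 kcal/mol.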